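Trust the drawing and nothing else yet. At the reactant end of the path no new bond exists, and the step as drawn is `COC[N:3]=[N+:7]=[N-:2].COC[C:4](C)=[CH2:6]>>COC[N:3]1[N:7]=[N:2][C@@:4](C)(COC)[CH2:6]1`. The step drawn here, read from left to right, is a 1,3-dipolar cycloaddition of an azide to an alkene.

Check the atoms one by one. The azide `COC[N:3]=[N+:7]=[N-:2]` is a chain of three nitrogens: N3 carries a methoxymethyl group and is joined to N7, and N7 is joined to N2, which ends the chain. N7 bears the formal positive charge and N2 the formal negative one. The alkene `COC[C:4](C)=[CH2:6]` has its double bond between C4 and C6. C4 carries a methyl group and a methoxymethyl group; C6 is a methylene end with two hydrogens and no other substituent.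

Now the right-hand side, `COC[N:3]1[N:7]=[N:2][C@@:4](C)(COC)[CH2:6]1`. Walk round its ring: N3, N7, N2, C4, C6, and back to N3. That is five atoms, three of them nitrogen and two carbon. Neither formal charge remains. The double bond of the ring lies between N7 and N2, C4 has four different neighbours, and the methoxymethyl group on N3 stays where it was. Two bonds form, N3-C6 and N2-C4. In the drawing N3-N7 drops to a single bond and C6-C4 drops to a single bond. No hydrogen moves, and no atom leaves.

Numbers need their terms fixed: unless something else is named, an energy here is an electronic energy at B3LYP-D3(BJ)/def2-SVP in the gas phase and a barrier is counted from the complex of the two partners. In the same spirit, the charges are IAO charges and the bond orders are of Wiberg's kind, in the IAO basis.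

Take N3 and C6, and N2 and C4: what distance separates each pair on the way up? At 27% of the stretch of the path in which the bonds change, the electronic energy at B3LYP-D3(BJ)/def2-SVP in the gas phase is 18.3 kcal/mol above the complex of the two partners, with N3-C6 at 2.33 Å (bond order 0.16), N2-C4 at 2.37 Å (0.15).

Where does the transition state lie? The transition state is reached at 45% of the stretch of the path in which the bonds change.

And how far have the two forming bonds come there? Early or late is judged here by the bond orders: on average the two forming bonds have come 34% of their way at the transition state (early under 40%, late over 60%), which makes it early; the place on the way, in per cent of the stretch, is a second measure.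

How high is that point? The calculation gives a 20.8 kcal/mol barrier at B3LYP-D3(BJ)/def2-SVP in the gas phase, in electronic energy, above the complex of the two partners. The cross-check is a 24.9 kcal/mol barrier at ωB97M-V/def2-TZVP//B3LYP-D3(BJ)/def2-SVP in the gas phase, in electronic energy, above the complex of the two partners. The path has a single stage.

Which lengths do N3-C6 and N2-C4 reach on the descent? At 76% of the stretch of the path in which the bonds change, the electronic energy at B3LYP-D3(BJ)/def2-SVP in the gas phase is 8.8 kcal/mol above the complex of the two partners, with N3-C6 at 1.81 Å (bond order 0.73), N2-C4 at 1.81 Å (0.73). From the point at 76% of that stretch the energy has 28.8 kcal/mol yet to fall to the minimum at the product end of the path. The step as a whole comes to a -20.0 kcal/mol reaction energy at B3LYP-D3(BJ)/def2-SVP in the gas phase, in electronic energy, between the minima at the two ends of the path.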